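The groups at the reacting atoms can be read from the reaction as drawn: `CC(C)C[C:6]([C:9](C)=[O:7])=[C:10]=[O:5].C[CH:1]=[O:4]>>CC(C)C[C:6]1=[C:9](C)[O:7][C@@H:1](C)[O:4][C:10]1=[O:5]`. As drawn, from left to right, this step is a [4+2] cycloaddition of an alpha-oxoketene with a carbonyl compound to a 1,3-dioxin-4-one.

In the left-hand molecule, C6 carries an isobutyl group, joined through its methylene end, and is also bonded to two carbons, C9 and C10. C10 is the ketene carbon: it is double-bonded to C6 and to O5 and bears no other group. C9 is the carbonyl carbon of an acetyl group, with a methyl group on it and O7 as its oxygen. The partner is acetaldehyde, in which C1 bears a methyl group and a hydrogen and is double-bonded to O4. Neither reactant contains a ring.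

Two bonds form, each joining an oxygen of one molecule to a carbon of the other. The acetyl oxygen bonds to the aldehyde carbon, so O7-C1 forms. The aldehyde oxygen bonds to the ketene carbon, so C10-O4 forms. Within the acetyl group, O7-C9 drops to a single bond. In the aldehyde, C1-O4 likewise drops to a single bond. In the ketene unit, C6-C10 drops to a single bond, and C9-C6 rises to a double bond. No bond breaks as drawn.

The product holds a six-membered ring of O7, C1, O4, C10, C6 and C9. C1 is now a stereocentre bearing two ring oxygens, its methyl group and its hydrogen. O5 remains the carbonyl oxygen on C10, which now also bears O4.

On geometries from B3LYP-D3(BJ)/def2-SVP throughout: electronic energies in the gas phase, with barriers from the separated molecules. 3.1 kcal/mol at B3LYP-D3(BJ)/def2-SVP, 7.1 kcal/mol at ωB97M-V/def2-TZVP: this step's barrier moves by +4.0 kcal/mol between the two. Of its class 43 steps are computed alike: for them that move has a median of +4.6 kcal/mol, and eight of ten lie between +3.7 kcal/mol and +5.6 kcal/mol: this step lies inside that span. In eight of ten or more of these steps the class's median, added to the barrier at B3LYP-D3(BJ)/def2-SVP, gave the barrier at ωB97M-V/def2-TZVP to within 1.0 kcal/mol: on a next step of the class computed alike allow for that much. This step's own sum, 7.7 kcal/mol, misses its barrier at ωB97M-V/def2-TZVP by 0.6 kcal/mol: within the allowance.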